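Let us stand at the reactant end of the path and put the whole step on the board: `N#C[C:8]1(C#N)[CH2:9][N:2]1c1ccc(-c2ccc(F)cc2)cc1>>N#C[C-:8](C#N)[N+:2](c1ccc(-c2ccc(F)cc2)cc1)=[CH2:9]`.

As drawn, from left to right, this step is a ring opening of an aziridine to an azomethine ylide.

On the left we have a three-membered ring made of N2, C8 and C9. N2 carries a phenyl ring, and that ring bears, para to N2, a second phenyl ring with a fluorine at its far end. C8 carries two cyano groups, which gives it four neighbours: N2, C9 and the two cyano carbons. C9 is a methylene carbon with its two hydrogens.

Now the right-hand side. N2 stays joined to C8 and to C9, and both cyano groups stay on C8, so the three former ring atoms now form an open chain. C8 and C9 are no longer joined to each other. The drawing puts a formal plus on N2 and a formal minus on C8. The bond from N2 to the phenyl ring stands on both sides of the arrow, and so does the whole fluorinated biaryl unit. So the one bond that breaks is C8-C9, the ring bond between the two carbons, and N2-C9 rises to a double bond.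

The drawing gives us all of that. The heights and the places along the path have to come from the calculation. Throughout, energies are given in electronic energy at B3LYP-D3(BJ)/def2-SVP in the gas phase, unless something else is named, and a barrier is counted from the minimum at the reactant end of the path. Likewise, by bond order is meant the Wiberg bond order in the IAO basis, by charge the IAO charge.

We walk along the path now with our eyes on C8 and C9. How far apart are the two carbons on the way up? At 51% of the stretch of the path in which the bonds change the electronic energy at B3LYP-D3(BJ)/def2-SVP in the gas phase is 23.3 kcal/mol above the minimum at the reactant end of the path, with C8-C9 at 1.92 Å (bond order 0.62).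

At which point of the stretch does C8-C9 pass the middle of its change? C8-C9 reaches half of its change at 58% of the stretch of the path in which the bonds change.

Where does the transition state lie? The transition state comes at 63% of that stretch. Judged by how far the bond changes have come, the transition state is central. Along the path the bonds change in one stage.

How high is that saddle point? The climb comes out as a 24.3 kcal/mol barrier in electronic energy above the minimum at the reactant end of the path at B3LYP-D3(BJ)/def2-SVP in the gas phase. Beside it stands a 32.4 kcal/mol barrier in electronic energy above the minimum at the reactant end of the path at ωB97M-V/def2-TZVP//B3LYP-D3(BJ)/def2-SVP in the gas phase.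

What remains of C8-C9 on the far side of the saddle point? At 98% of the stretch of the path in which the bonds change the electronic energy at B3LYP-D3(BJ)/def2-SVP in the gas phase is 19.9 kcal/mol above the minimum at the reactant end of the path, with C8-C9 at 2.19 Å (bond order 0.27). At 98% of that stretch the path is not yet at its end: the energy there lies 21.4 kcal/mol above the minimum at the product end of the path. The calculation arrives at a reaction energy in electronic energy between the minima at the two ends of the path at B3LYP-D3(BJ)/def2-SVP in the gas phase that comes to -1.5 kcal/mol. B3LYP-D3(BJ)/def2-SVP puts this step's reaction energy too low: on the same geometries ωB97M-V/def2-TZVP gives +6.6 kcal/mol. In electronic energy the step is therefore uphill, not downhill.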